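The bonds come first, in this step: `[Rh+2:4]<-1<-2<-3<-4(<-[cH]5[cH]1[cH]2[cH-]3[cH]54)([O:2]C(C)=[O:6])<-[n:3]1c(cccc1)-c1[cH:5]ccc(n1)-c1ccco1>>[Rh+2:4]<-1<-2<-3<-45(<-[O:2]=C(C)[OH:6])(<-[n:3]6ccccc6-c6[c:5]5ccc(-c5ccco5)n6)<-[cH]5[cH]4[cH-]1[cH]3[cH]52`. In the drawing Rh4-C5 and H5-O6 form while C5-H5 breaks. The drawing shows a metalation of an aromatic carbon by rhodium, with the proton passed to a bound carboxylate. Arrows in the drawing mark atoms through which ligands lend electrons to the metal, and arrows from neighbouring carbons stand for one side-on hold. Both geometries and energies were taken from a neural network potential named OrbMol v2. In the starting complex Rh4 carries cyclopentadienyl and acetate. Look at the acetate arm: O2 sits on Rh4 and O6 hangs free at the carbonyl end, the atom that receives H5. Beside them sits N3, the nitrogen of a pyridine ring linked to a second pyridine ring, and that second ring carries C5 and a furan. At the start C5 is within reach of Rh4, a contact that is not drawn. In the end form, Rh4 holds the linked pair through N3 and C5, and acetic acid stays on the metal through O2, with the former H5 now on O6. The furan and the nitrogen of the second pyridine ring stay off the metal throughout.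

The forecaster had the drawing, the kind of step and a note on the starting form, and no number. It read a cationic half-sandwich rhodium centre held by N3 and a one-ended acetate, and it reasoned that the contact already present at C5 had paid part of the cost of twisting the linked rings and bringing the bond to the metal, so the barrier looked modest. The bare cyclopentadienyl ring, less electron-rich and less crowded than a fully methylated one, left the metal electrophilic enough to polarise C5-H5 and favour a concerted transfer, and the positive charge made that bond more acidic. Against this it set the tight hold on acetate in the gas phase, which partly tamed the basicity of the arm. At the transition state it placed the hydrogen roughly midway between C5 and O6, with Rh4-C5 already almost a real bond. For the end it weighed a strong metal-aryl bond and a flat conjugated chelate against the exchange of anionic acetate for a weakly held neutral acid, and it noted that the free ring nitrogen pointed away from the new acid hydrogen and that the furan sat too far off to matter. These effects seemed to it to cancel, leaving the step nearly thermoneutral and slightly uphill.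

Now the calculation. OrbMol v2 imitates ωB97M-V/def2-TZVPD, and a small network trained at that level on similar steps corrected its electronic energies. The system is a singly charged cation, computed without a counterion. Gas-phase electronic energy is meant, measured from the first minimum. The path passes over a saddle point 3.4 kcal/mol above the start. The path was traced from a single starting conformer. The barrier is counted from the form with a free carboxylate arm, not from the chelate. On the barrier the forecaster said 12.0 kcal/mol, which is 8.6 kcal/mol too high. The step ends 15.6 kcal/mol below its start, leaving 19.0 kcal/mol for the reverse step. For the end minus the start the forecast was 2.0 kcal/mol, 17.6 kcal/mol too high. Zero-point energy is left out of the electronic energies, while a hydrogen moves in this step.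

Now for the moving atoms, taken along the path. Rh4-C5 goes from 2.45 Å through 2.18 Å in the transition state to 2.02 Å. The guess of 2.20 Å for Rh4-C5 at the transition state proved 0.02 Å too long. The carbon end of the transfer comes next. C5-H5 is 1.09 Å in the reactant form and 1.26 Å in the transition structure. On C5-H5 at the saddle the forecaster said 1.35 Å, which is 0.09 Å too long. The oxygen end completes the transfer. At the saddle point H5-O6 is 1.40 Å, in the product form 0.98 Å. The angle C5-H5-O6 is 169° at the transition state. The remaining contacts on the metal finish the picture. At the transition state Rh4-O2 reads 2.06 Å; it is 2.02 Å in the reactant form and 2.14 Å in the product form. Rh4-N3 keeps the value 2.08 Å from start to end. The angle O2-Rh4-C5 is 101° at the transition state. The angle N3-Rh4-C5 moves from 78° in the transition structure to 79° in the product form.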